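Notes for later, one step only. Start at the reactant end of the path, with every atom bonded as drawn: `C[C@H](C(F)F)[CH:9]=[O+:7][BH3-:3]>>C[C@H](C(F)F)[CH2:9][O:7][BH2:3]`. Left side first. O7 carries a formal plus charge and B3 a formal minus charge. B3 is bonded to O7, to H3 and to two further hydrogens. O7 is double-bonded to C9. C9 carries one hydrogen of its own and is attached to a stereocentre that bears a methyl group, a difluoromethyl group and a hydrogen. Those outer atoms have no labels, and no drawn bond among them changes.

Now the right side. The former H3 is bonded to C9, which now holds two hydrogens and has become a methylene carbon. The chain runs from boron through oxygen to that carbon, with single bonds throughout. B3 keeps its two other hydrogens, and the formal charges on O7 and B3 are gone.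

The step drawn here, read from left to right, is a hydride shift from boron to carbon in the Lewis adduct of a borane and a carbonyl compound.

Reading the two sides against each other, H3-C9 forms and B3-H3 breaks, and C9-O7 drops to a single bond. So H3 is the one atom that changes partners.

Ground rules for everything that comes next: the level is B3LYP-D3(BJ)/def2-SVP in the gas phase and the energies are given in electronic energy, unless something else is named; a barrier is counted from the minimum at the reactant end of the path. And for the bonds: bond orders are Wiberg bond orders in the IAO basis.

How high is the barrier for moving H3 across to C9? The calculation gives a 14.8 kcal/mol barrier in electronic energy above the minimum at the reactant end of the path at B3LYP-D3(BJ)/def2-SVP in the gas phase. Next to it stands a 13.3 kcal/mol barrier in electronic energy above the minimum at the reactant end of the path at ωB97M-V/def2-TZVP//B3LYP-D3(BJ)/def2-SVP in the gas phase.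

Where does the transition state lie? The transition state comes at 10% of the stretch of the path in which the bonds change.

And how far have the bond changes come there? Judged by how far the bond changes have come at the transition state, 9% on average (under 40% early, over 60% late), the transition state is early; the per cent of the stretch says where it lies on the way, which is another measure.

Along the path the bonds change in one stage.

Now H3 and its two partners, C9 and B3. At 10% of the stretch of the path in which the bonds change the electronic energy at B3LYP-D3(BJ)/def2-SVP in the gas phase is 14.8 kcal/mol above the minimum at the reactant end of the path, with H3-C9 at 2.08 Å (bond order 0.06), B3-H3 at 1.24 Å (0.87).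

Next stop on the path: the same H3, again with C9 and B3 as the atoms to check. At 51% of that stretch the energy is 0.4 kcal/mol, with H3-C9 at 1.35 Å (bond order 0.52), B3-H3 at 1.42 Å (0.37).

The point at 51% of that stretch is not the path's end: its energy stands 41.9 kcal/mol above the minimum at the product end of the path. The step as a whole has a -41.5 kcal/mol reaction energy in electronic energy between the minima at the two ends of the path at B3LYP-D3(BJ)/def2-SVP in the gas phase.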